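Let us write the step on the board and read it slowly: `COC[C@:5]([CH2:7]OC)([O-:4])[CH:3]=[O:9]>>COC[C:5](=[O:4])[C@@H:3]([CH2:7]OC)[O-:9]`. Take the left-hand side. C5 carries four groups: the oxygen O4 with its negative charge, a methoxymethyl group that bears no label, a second methoxymethyl group attached through its methylene carbon C7, and the aldehyde carbon C3. C3 carries one hydrogen and is doubly bonded to O9. So the negative charge sits on an oxygen of C5, and the carbonyl group stands directly next to that same carbon.

Now the right-hand side. C5 is a ketone carbon, doubly bonded to O4, and it still holds the methoxymethyl group without a label. C3 keeps its hydrogen, now holds C7, and bears the negative charge on O9. In both structures C7 is bonded to the oxygen of its methoxy group.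

The step drawn here, read from left to right, is an alpha-ketol rearrangement of an alkoxide, a carbon group passing from the carbinol carbon to the carbonyl carbon.

The drawing tells us which bonds are at stake. C7-C3 forms and C5-C7 breaks. Alongside them, C3-O9 drops to a single bond and O4-C5 rises to a double bond. What the drawing leaves open is the shape of the path between the two sides, and we will ask our questions as we reach them.

Two conventions go on the board. Barriers are counted from the minimum at the reactant end of the path; unless something else is named they are given in electronic energy, in a conductor-like polarizable continuum model of water, at B3LYP-D3(BJ)/ma-def2-SVP (with p functions on hydrogen); the geometries were optimised in that medium too. By bond order is meant the Wiberg bond order in the IAO basis, by charge the IAO charge.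

We read the path from the reactant end. Our eyes go to C7-C3 and C5-C7, and in the calculation at 26% of the stretch of the path in which the bonds change the electronic energy at B3LYP-D3(BJ)/ma-def2-SVP (with p functions on hydrogen) in a conductor-like polarizable continuum model of water is 16.0 kcal/mol above the minimum at the reactant end of the path, with C7-C3 at 2.31 Å (bond order 0.13), C5-C7 at 1.87 Å (0.62).

Where on the path does the transition state lie? The transition state is reached at 47% of the stretch of the path in which the bonds change.

How high does it stand? The calculation gives a barrier in electronic energy above the minimum at the reactant end of the path at B3LYP-D3(BJ)/ma-def2-SVP (with p functions on hydrogen) in a conductor-like polarizable continuum model of water that comes to 19.6 kcal/mol. Beside it stands a barrier in electronic energy above the minimum at the reactant end of the path at ωB97M-V/def2-TZVP//B3LYP-D3(BJ)/ma-def2-SVP (with p functions on hydrogen) in a conductor-like polarizable continuum model of water that comes to 22.9 kcal/mol.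

And how far have the forming and breaking bonds come at that point? At the transition state the two forming and breaking bonds stand, on average, at 50% of their change in bond order; under 40% counts as early and over 60% as late, so it is central; the per cent of the stretch measures something else, the place on the way.

Along the path the bonds change in one stage.

Past the transition state we look again at the atoms C7, C3 and C5, and the calculation has it that at 74% of the stretch of the path in which the bonds change the electronic energy at B3LYP-D3(BJ)/ma-def2-SVP (with p functions on hydrogen) in a conductor-like polarizable continuum model of water is 14.2 kcal/mol above the minimum at the reactant end of the path, with C7-C3 at 1.81 Å (bond order 0.69), C5-C7 at 2.23 Å (0.10).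

From the point at 74% of that stretch the energy has 15.6 kcal/mol yet to fall to the minimum at the product end of the path. The step comes out with a reaction energy of -1.4 kcal/mol in electronic energy between the minima at the two ends of the path at B3LYP-D3(BJ)/ma-def2-SVP (with p functions on hydrogen) in a conductor-like polarizable continuum model of water.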